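Look at the two reactants as drawn before anything else. The methyl member is `C[N:4](C)/[C:8](N)=[N:3]\[C:9]#N`, the hydrogen member is `C[NH:4]/[C:8](N)=[N:3]\[C:9]#N`. In both, C8 carries an amino group, the amine nitrogen N4 and the imine nitrogen N3, and N3 carries the cyano carbon C9. What is changed? Only the group on N4: a second methyl group in one member, a hydrogen in the other. Where does that group sit? On an atom that takes part in two of the changing bonds. Comparing reactant and products, N4-C9 forms, N3-C9 breaks and N4-C8 breaks. The products are `C[N:4](C)[C:9]#N` or `C[NH:4][C:9]#N`, each beside `[N:3]#[C:8]N`. At the transition state the reacting atoms N4, C8, N3 and C9 form a ring of four atoms.

What would you expect from the structures alone? The forecaster reasoned that N4 would take on positive, ammonium-like character at the transition state. It reasoned that a methyl group should stabilise such a nitrogen better than a hydrogen would. The forecaster thought the methyl groups would also make N4 a more willing nucleophile toward C9. Against this, the forecaster argued that stronger donation into C8 might make the bond from N4 to C8 more reluctant to break. The forecaster expected the methyl member to have the lower barrier, with a gap of its own estimate.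

Now you need energies, and a convention for them: the level is B3LYP-D3/TZVP in the gas phase and the energies are given in electronic energy, unless something else is named; a barrier is counted from the reactant as the data set optimised it on its own. The energies are the RGD1 data set's own, at B3LYP-D3/TZVP; the set assigned each saddle point to its reaction with a trained classifier and reports no path followed from any of them at a DFT level; bond orders and charges are ours, at B3LYP-D3(BJ)/def2-SVP on the data set's geometries. As to which member it is, the blind forecast that the methyl member would have the lower barrier holds: the barrier in electronic energy at B3LYP-D3/TZVP in the gas phase (above the reactant as the data set optimised it on its own) for the hydrogen member, 87.9 kcal/mol, is higher than that for the methyl member, 79.1 kcal/mol. Set side by side in the calculation, the barrier in electronic energy at B3LYP-D3/TZVP in the gas phase (above the reactant as the data set optimised it on its own) of the methyl member lies 8.8 kcal/mol below that of the hydrogen member. On the size of that gap, the blind forecast of 3.0 kcal/mol for the gap by which the methyl member would lie below the other, both barriers taken in electronic energy at B3LYP-D3/TZVP in the gas phase (above the reactant as the data set optimised it on its own), came out 5.8 kcal/mol too small.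

How do the two transition states look? One word on the yardstick: bond orders are Wiberg bond orders in the IAO basis, at B3LYP-D3(BJ)/def2-SVP on the data set's geometries. The varied group stands on N4. The bond to ask about is N4-C9, beside the bond that C9 gives up. In the calculation, at the transition state of the methyl member, N4-C9 and N3-C9 are about equally far along, and N4-C9 and N3-C9 are about equally far along at the transition state of the hydrogen member. Then comes the other bond of N4. Here N3-C9 is further along than N4-C8 at the transition state of the methyl member, and N3-C9 is further along than N4-C8 at the transition state of the hydrogen member. Where does the saddle point stand between the two sides? The bond orders say that the transition state is late in both members. Put the members next to each other and the two members are about the same in the mean share of their change in bond order that the three forming and breaking bonds have made, the share of its change in bond order that N4-C9 has made, the share of its change in bond order that N3-C9 has made, the share of its change in bond order that N4-C8 has made and the synchronicity, all at the transition state.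

What differs on the product side? For the two sets of products, the reaction energy in electronic energy at B3LYP-D3/TZVP in the gas phase (between the molecules of the two sides, each as the data set optimised it on its own) for the methyl member, 25.2 kcal/mol, is lower than that for the hydrogen member, 30.3 kcal/mol.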